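Look at the groups around the two reacting atoms in `C1C(CCCC1)CCOc1c2c([C@H](C[N:4](C)C2)O)ccc1.O=C([CH2:6][Cl:9])NC>>CNC(=O)[CH2:6][N@@+:4]1(C)Cc2c(OCCC3CCCCC3)cccc2[C@@H](O)C1.[Cl-:9]`. N4, the ring nitrogen of the substrate, carries a methyl group and two ring methylene groups, one bonded to the benzene ring and the other to the carbon with the hydroxyl group. C6 of the chloroacetamide carries two hydrogens, the chlorine Cl9 and the amide carbonyl carbon. The ether chain with its cyclohexyl ring stands on the benzene ring.

What happens here is a displacement of halide from an alkyl halide by a tertiary amine.

N4-C6 forms and C6-Cl9 breaks. In the product N4 bears four carbons and a formal positive charge, and Cl9 stands alone as chloride. The amide group, the hydroxyl group and the ether chain appear unchanged on both sides of the arrow.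

So what does the transition state look like? How far apart are N4 and C6 there, and how far is Cl9 from C6? The optimised structure has N4-C6 of length 2.01 Å and C6-Cl9 at 2.36 Å at the saddle point. Beside these stand a C6-Cl9 distance of 1.79 Å at the reactant end of the path and an N4-C6 distance of 1.52 Å at the product end.

What do the two bonds look like in terms of electrons shared? Here, GFN2-xTB gave the Wiberg bond orders and the charges. The same structure carries a bond order of 0.39 for N4-C6 in the transition structure and a bond order of 0.47 for C6-Cl9.

Which of the two molecules gives electrons, and which receives them? In the calculation, the substrate has given up charge at the transition state, and the chloroacetamide has taken up charge at the transition state.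

And how high is the climb? Now the energy: the scale is gas-phase electronic energy, from the complex of the two partners, unless noted. Both geometries and energies rest on a neural network potential named OrbMol v2. For this step the calculation arrives at a 34.3 kcal/mol barrier. The barrier rests on one initial conformer. The potential stands in for ωB97M-V/def2-TZVPD.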